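How high is the barrier when this sulfur-oxygen compound adds across an alkyne, and which bonds change on the way?

Start from the drawing: `C[C:1](C)=[S+:6][O-:4].C[C:3]#[C:2]C>>C[C:1]1(C)[S:6][O:4][C:2](C)=[C:3]1C`. In the left-hand molecule, C1 carries two methyl groups and a double bond to S6. S6 bears a formal plus charge, and O4, bonded to S6 alone, bears a formal minus charge. The three atoms C1, S6 and O4 thus make a chain, with the pair of methyl groups at one end and the charged oxygen at the other. The right-hand molecule is an alkyne: C3 and C2 share a triple bond, and each carries one methyl group and nothing else. No hydrogen sits on any of these five atoms.

Now read the right-hand side of the drawing. The two ends of the chain have each gained a carbon of the alkyne: C1 is joined to C3, and O4 is joined to C2. Count around the product: C1, S6, O4, C2, C3 and back to C1, so the product holds a ring of five atoms. Two new bonds form, C1-C3 and O4-C2. C1-S6 drops to a single bond, and C3-C2 drops to a double bond. S6-O4 is drawn as a single bond on both sides. Both formal charges are gone in the product as drawn. C1 now has four single bonds, to its two methyl carbons, to S6 and to C3. The methyl groups stay where they were: two on C1, one on C2, one on C3. All of this is one step with one saddle point, and there the reacting atoms form a ring of five atoms.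

So how high is that saddle point?

Energies are electronic, at B3LYP-D3(BJ)/def2-SVP; the barrier is counted from the complex of the two partners; each number in a solvent rests on single points at the gas-phase geometries and is set against the gas phase; 0.5 kcal/mol or less counts as about the same. The calculation gives this step a barrier of 24.0 kcal/mol in the gas phase. Acetonitrile raises the barrier by 1.8 kcal/mol in the conductor-like model and raises it by 2.0 kcal/mol in SMD. Toluene raises the barrier by 1.0 kcal/mol in the conductor-like model and raises it by 1.2 kcal/mol in SMD. Of the two solvents in the conductor-like model, acetonitrile gives the higher barrier, by 0.8 kcal/mol. The charges are IAO charges. The labelled atoms are C1, S6 and O4 of the left-hand molecule and the alkyne carbons C3 and C2: at them C1-C3 and O4-C2 form, C1-S6 drops to a single bond and C3-C2 drops to a double bond. At the transition state the labelled atoms bear 0.35 e less charge, signs aside, than at the reactant end of the path. Take 100 steps computed alike whose labelled atoms bear over 0.10 e less charge, signs aside, at the transition state: acetonitrile in the conductor-like model lowers the barrier in 31 of them, leaves it about the same in 38 and raises it in 31; this step is among the 31 with the higher barrier; in SMD acetonitrile raises this step's barrier.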